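`COC(=O)[C:6]#[N+:8][N-:1]C.CS(=O)(=O)[C:7]#[N:4]`

On the reacting atoms of the two molecules sit three groups: a methyl ester group, bound through its carbonyl carbon, on C6; a methyl group on N1; and a methylsulfonyl group, bound through sulfur, on C7. N4 carries no group at all. The reaction as drawn is `COC(=O)[C:6]#[N+:8][N-:1]C.CS(=O)(=O)[C:7]#[N:4]>>COC(=O)[c:6]1[n:8][n:1](C)[c:7](S(C)(=O)=O)[n:4]1`. The step drawn here, read from left to right, is a 1,3-dipolar cycloaddition of a nitrile imine to a cyano group.

The left side holds two separate molecules. The nitrile imine `COC(=O)[C:6]#[N+:8][N-:1]C` is an open chain of C6, N8 and N1, with a formal positive charge on N8 and a formal negative charge on N1. Its partner is `CS(=O)(=O)[C:7]#[N:4]`, whose cyano group is the triple bond N4-C7. The right side holds one molecule, `COC(=O)[c:6]1[n:8][n:1](C)[c:7](S(C)(=O)=O)[n:4]1`, a five-membered ring of C6, N8, N1, C7 and N4, and every atom of it is drawn uncharged. Two bonds are new on the product side: C6-N4 joins the ester-bearing carbon of the nitrile imine to the cyano nitrogen, and N1-C7 joins the methyl-bearing nitrogen to the cyano carbon. C6-N8 and N4-C7, both triple bonds on the left side, are ring bonds on the right side. The new bond N1-C7 places the methyl group and the methylsulfonyl group on neighbouring ring atoms.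

Throughout this class two molecules become one; both reaction energies are taken between the separate, relaxed molecules of the two sides, the reactant side's energy being taken off the product side's; the geometries, the harmonic frequencies and the energies all come from one level, B3LYP-D3(BJ)/def2-SVP in the gas phase. For this step the calculation gives a reaction energy of -95.0 kcal/mol in electronic energy and of -90.0 kcal/mol with zero-point energy: its correction is +5.0 kcal/mol. Every vibration keeps some energy even at absolute zero, its zero-point energy; one molecule made from two has more vibrations than the two had together. For the 22,029 computed steps of whatever class in which two molecules become one, the largest with 28 non-hydrogen atoms, +4.5 kcal/mol is the median correction, and from +3.4 kcal/mol to +5.6 kcal/mol lie four in five; a step of an unknown class can go by this: add 4.5 kcal/mol to its electronic reaction energy, give or take 1.1 kcal/mol. That count is mostly of cycloadditions, though, and a whole class of any kind can lie outside its margin. Narrowed to this class (63 counted steps) the median correction is +5.4 kcal/mol and four in five fall between +5.0 kcal/mol and +6.5 kcal/mol; this step lies at the lower end of that range. To estimate the reaction energy with zero-point energy of a further step of this class, add 5.4 kcal/mol to its electronic reaction energy and allow 1.1 kcal/mol (how far that range reaches from its median); it is the correction's spread that the margin measures: how accurate the reaction energy is at this level is another matter. Worked on this step, the rule by the count of molecules gives -90.5 kcal/mol; computed: -90.0 kcal/mol; 0.5 kcal/mol apart, inside the count's margin of 1.1 kcal/mol. The class's rule, worked likewise: -95.0 kcal/mol plus 5.4 kcal/mol gives -89.6 kcal/mol, 0.4 kcal/mol from the computed -90.0 kcal/mol, inside the class's margin of 1.1 kcal/mol; here the class's rule comes nearer.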